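The forecaster sees what we can draw on this board and nothing of what the calculation holds: it has the structures, the list of bonds that change, the level and the medium, and it has no energy, no distance and no charge. So let us draw what it sees. The reactant, `[O:8]=[C:7]1[O:1][C:6](c2ccccc2)=[C:4](F)[C:3]1=[O:10]`, is a five-membered ring with two carbonyl groups side by side, a fluorine on one ring carbon and a phenyl group on the next. Going round with the labels, O1 is bonded to C6 and C7, C7 carries O8, C3 carries O10, C4 carries the fluorine and C6 carries the phenyl group.

Now the change itself. Two bonds break, O1-C7 and C7-C3, and both of them sit at the same carbon. C7 departs with O8 as carbon monoxide, `[C-]#[O+]`. What stays opens into the chain `[O:10]=[C:3]=[C:4](F)[C:6](=[O:1])c1ccccc1`. In the carbon monoxide C7-O8 rises to a triple bond, and in that chain C3-C4 rises to a double bond, O1-C6 rises to a double bond and C4-C6 drops to a single bond. C3 is the central carbon of a ketene in this product, with O10 on one side and C4 on the other.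

From here the forecaster has only its chemical reasoning to go on. The forecaster judged C7-C3 a weak link between two adjacent carbonyl carbons, and it expected that bond to be strongly stretched at the transition state. The forecaster thought that oxygen lone-pair donation into the departing carbonyl would hold O1-C7 to a moderate stretch. It reasoned that breaking two sigma bonds at once would have to be paid for in the barrier, and it guessed a figure for that cost. The forecaster pictured a central transition state, midway between reactant and product in the breaking of the bonds.

Those are the expectations on the board, so let us turn to the calculation and go to the top of the path. The structure located there has a single imaginary frequency of 157i cm-1. Of the stretching of the two breaking bonds in the imaginary mode, C7-C3 makes up 71%. We take the two breaking bonds one at a time, and we ask how far each has stretched. For the bond from the ring oxygen, we read O1-C7 at 1.39 Å at the reactant end of the path and then O1-C7 at 2.24 Å at the transition state. The forecast of 1.75 Å for O1-C7 is 0.49 Å shorter than the calculated value. For the carbon-carbon partner, the calculation has C7-C3 at 1.55 Å at the reactant end of the path and then C7-C3 at 2.25 Å at the transition state. The forecast of 2.05 Å for C7-C3 is 0.20 Å shorter than the calculated value.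

Distances are one view of the saddle point, and electrons are another. The bond orders are of Wiberg's kind, in the IAO basis and the charges are IAO charges, at B3LYP-D3(BJ)/def2-SVP. Where has the charge gone? We read it atom by atom, in pairs. The ring oxygen has -0.32 e on O1 at the reactant end of the path against -0.43 e on O1 at the transition state. The departing carbon has 0.47 e on C7 at the reactant end of the path against 0.23 e on C7 at the transition state. The ketene carbon in the making has 0.27 e on C3 at the reactant end of the path against 0.42 e on C3 at the transition state.

Next we ask what remains of the two bonds that are going. The saddle point carries an O1-C7 bond order of 0.16 and a C7-C3 bond order of 0.24. Around the rest of the ring we read an O1-C6 bond order of 1.63, a C3-C4 bond order of 1.45 and a C4-C6 bond order of 1.13. The two carbon-oxygen bonds at the carbonyl groups stand at a C7-O8 bond order of 2.45 and a C3-O10 bond order of 2.02. The step as a whole has a synchronicity of 0.92 at the transition state. O1-C7 stands at 85% of its change in bond order at the transition state, and C7-C3 stands at 73% of its change in bond order. The two breaking bonds have made 79% of their change in bond order on average. On the look of the saddle point, the blind forecast that the transition state would be central does not hold: this is a late transition state.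

That leaves the energies, and we need their convention on the board. Unless something else is named, an energy here is an electronic energy at ωB97M-V/def2-TZVP on geometries from B3LYP-D3(BJ)/def2-SVP in the gas phase, and a barrier is counted from the minimum at the reactant end of the path. Across the whole step the calculation has a 21.8 kcal/mol reaction energy in electronic energy between the minima at the two ends of the path at ωB97M-V/def2-TZVP//B3LYP-D3(BJ)/def2-SVP in the gas phase. And how high is the top of the path? The climb comes out as a 33.7 kcal/mol barrier in electronic energy above the minimum at the reactant end of the path at ωB97M-V/def2-TZVP//B3LYP-D3(BJ)/def2-SVP in the gas phase. The blind forecast of 37.0 kcal/mol for the barrier in electronic energy above the minimum at the reactant end of the path at ωB97M-V/def2-TZVP//B3LYP-D3(BJ)/def2-SVP in the gas phase lies 3.3 kcal/mol over the calculated value.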